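`C[CH3:6].C=[C:7](C)[N@H+:4](C)[CH2-:3]`

How high is the barrier of this step, and how much does that number depend on the level of theory?

Let us begin with the bonds. C3-H6 and C6-C7 have to form, while C6-H6 and C7-N4 have to break, all in the same step: `C[CH3:6].C=[C:7](C)[N@H+:4](C)[CH2-:3]>>C[NH:4][CH3:3].C=[C:7](C)[CH2:6]C`. Look at the two molecules in turn. Ethane, `C[CH3:6]`, holds H6 on C6. The partner, `C=[C:7](C)[N@@H+:4]([CH2-:3])C`, is drawn with a positive charge on N4 and a negative charge on C3, and N4 is bonded to C7, a carbon of the double bond. Now follow the atoms. H6 passes from C6 to C3, and C6 takes the place of N4 on C7. The nitrogen fragment leaves as the amine `CNC`. C7 keeps its methyl group and its double bond, and it ends up in the alkene `C=C(C)CC`.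

The saddle point and the minima on both sides were optimised at B3LYP-D3(BJ)/def2-SVP. Every other level in this answer is a single point on those geometries. That leaves three questions for you to keep in mind. What barrier does the geometry's own level give? What do the other levels give on the same structures? And how large is each shift against the geometry's own level?

Unless something else is named, an energy here is an electronic energy at B3LYP-D3(BJ)/def2-SVP in the gas phase, and a barrier is counted from the separated molecules. For the geometry's own level, the calculation finds a 29.8 kcal/mol barrier in electronic energy above the separated molecules at B3LYP-D3(BJ)/def2-SVP in the gas phase. The first single point keeps the basis set and yields a 36.0 kcal/mol barrier in electronic energy above the separated molecules at B3LYP/def2-SVP//B3LYP-D3(BJ)/def2-SVP in the gas phase. The next level has another functional and another basis set, and with it the step shows a 34.0 kcal/mol barrier in electronic energy above the separated molecules at M06-2X/def2-TZVP//B3LYP-D3(BJ)/def2-SVP in the gas phase. A further functional with that same basis set gives the step a 34.7 kcal/mol barrier in electronic energy above the separated molecules at ωB97M-V/def2-TZVP//B3LYP-D3(BJ)/def2-SVP in the gas phase.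

Now for the energy of the whole reaction, taken in the same order of levels. The geometry's own level gives a reaction energy of -64.0 kcal/mol in electronic energy between the separate, relaxed molecules of the two sides at B3LYP-D3(BJ)/def2-SVP in the gas phase. The first single point comes to a reaction energy of -65.9 kcal/mol in electronic energy between the separate, relaxed molecules of the two sides at B3LYP/def2-SVP//B3LYP-D3(BJ)/def2-SVP in the gas phase. The next one yields a reaction energy of -62.5 kcal/mol in electronic energy between the separate, relaxed molecules of the two sides at M06-2X/def2-TZVP//B3LYP-D3(BJ)/def2-SVP in the gas phase. The remaining one arrives at a reaction energy of -62.7 kcal/mol in electronic energy between the separate, relaxed molecules of the two sides at ωB97M-V/def2-TZVP//B3LYP-D3(BJ)/def2-SVP in the gas phase.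

Back to the barrier, then, and to your second concern: how large is each shift? Start again with the level that keeps the basis set: in electronic energy in the gas phase, the change from B3LYP-D3(BJ)/def2-SVP to B3LYP/def2-SVP//B3LYP-D3(BJ)/def2-SVP raises the barrier, counted from the separated molecules, by 6.1 kcal/mol. Turning to the next level, in electronic energy in the gas phase, the change from B3LYP-D3(BJ)/def2-SVP to M06-2X/def2-TZVP//B3LYP-D3(BJ)/def2-SVP raises the barrier, counted from the separated molecules, by 4.2 kcal/mol. And for the remaining level, in electronic energy in the gas phase, the change from B3LYP-D3(BJ)/def2-SVP to ωB97M-V/def2-TZVP//B3LYP-D3(BJ)/def2-SVP raises the barrier, counted from the separated molecules, by 4.8 kcal/mol.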